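The bonds that have to be made and broken are read off the labelled step `C=C[C:8]#[N+:7][O-:4].FC(F)(F)Oc1ccc([C:5]#[N:1])cc1>>C=C[c:8]1[n:7][o:4][c:5](-c2ccc(OC(F)(F)F)cc2)[n:1]1`. The step drawn here, read from left to right, is a 1,3-dipolar cycloaddition of a nitrile oxide to a cyano group.

Two bonds form, C8-N1 and O4-C5, and no bond breaks outright. On the left stand two separate molecules. One of them, `C=C[C:8]#[N+:7][O-:4]`, is a nitrile oxide: a chain in which C8 is triply bonded to N7 and N7 is singly bonded to O4. Its formal charges sit at the end of that chain and in its middle, plus on N7 and minus on O4. The other, `[N:1]#[C:5]c1ccc(OC(F)(F)F)cc1`, is a benzonitrile, and its cyano group is the triple bond between C5 and N1. On the right stands one molecule, `C=C[c:8]1[n:7][o:4][c:5](-c2ccc(OC(F)(F)F)cc2)[n:1]1`, with no formal charge on any atom. The new bond C8-N1 joins the carbon end of the nitrile oxide to the cyano nitrogen, and the new bond O4-C5 joins its oxygen end to the cyano carbon. These two bonds close a five-membered ring of two carbons, two nitrogens and one oxygen, an oxadiazole. C8-N7 and N1-C5, triple on the left, are double bonds in a Kekulé drawing of that ring. Beyond the reacting atoms, C8 carries a vinyl group. C5 carries a benzene ring, and on that ring the trifluoromethoxy group stands para to C5.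

Both reaction energies are taken between the separate, relaxed molecules of the two sides, the reactant side's energy being taken off the product side's; everything here is at B3LYP-D3(BJ)/def2-SVP in the gas phase, the geometries and harmonic frequencies too; throughout this class two molecules become one. For this step the calculation gives a reaction energy of -58.0 kcal/mol in electronic energy and of -53.7 kcal/mol with zero-point energy: its correction is +4.3 kcal/mol. Joining two molecules into one turns part of their free motion into vibrations; each vibration holds zero-point energy even at absolute zero, and the product side carries more of that energy. For the 22,029 computed steps of whatever class in which two molecules become one, the largest with 28 non-hydrogen atoms, the corrections have their median at +4.5 kcal/mol; +3.4 kcal/mol to +5.6 kcal/mol holds four in five; so a step of no known class is estimated by its electronic reaction energy plus 4.5 kcal/mol, with 1.1 kcal/mol as the margin. That margin comes from the classes counted, most of them cycloadditions, and holds less often outside them. Among 66 counted steps of this class the median correction is +4.1 kcal/mol; +3.7 kcal/mol to +5.3 kcal/mol holds four in five; this step lies inside that range. On a further step of the class the estimate of the reaction energy with zero-point energy is its electronic reaction energy plus 4.1 kcal/mol, give or take 1.2 kcal/mol (how far that range reaches from its median); the two margins come from how far the corrections scatter; the error of the level itself is in neither. For this step the count of molecules alone leads to -53.5 kcal/mol, the calculation to -53.7 kcal/mol: a gap of 0.2 kcal/mol, inside the count's margin of 1.1 kcal/mol. Worked with the class's median, -58.0 kcal/mol plus 4.1 kcal/mol comes to -53.9 kcal/mol, 0.2 kcal/mol from the computed -53.7 kcal/mol, inside the class's margin of 1.2 kcal/mol; the two estimates are equally close.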